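`FC(F)(F)[C:5]([CH:9]=[C:6]=[O:10])=[O:8].C[C:1](C(F)(F)F)=[O:3]`

On one reactant a trifluoromethyl group stands on C5, next to the ketene unit; on the other a trifluoromethyl group and a methyl group both stand on C1, in the reaction as drawn: `FC(F)(F)[C:5]([CH:9]=[C:6]=[O:10])=[O:8].C[C:1](C(F)(F)F)=[O:3]>>C[C@@:1]1(C(F)(F)F)[O:8][C:5](C(F)(F)F)=[CH:9][C:6](=[O:10])[O:3]1`.

The step drawn here, read from left to right, is a [4+2] cycloaddition of an alpha-oxoketene with a carbonyl compound to a 1,3-dioxin-4-one.

One reactant, `[O:10]=[C:6]=[CH:9][C:5](=[O:8])C(F)(F)F`, is the alpha-oxoketene: its four reacting atoms form the chain O8, C5, C9, C6, with O8 as the ketone oxygen at one end and the ketene carbon C6 at the other. The other reactant, `C[C:1](=[O:3])C(F)(F)F`, is the carbonyl compound, a ketone whose carbon C1 is doubly bonded to O3. The product, `C[C@:1]1(C(F)(F)F)[O:3][C:6](=[O:10])[CH:9]=[C:5](C(F)(F)F)[O:8]1`, is a single molecule holding a six-membered ring. Two bonds are new on the product side: O8-C1 joins the ketone oxygen of the alpha-oxoketene to the carbonyl carbon of its partner, and C6-O3 joins the ketene carbon to the partner's oxygen. No pair of atoms bonded on the reactant side stands unbonded on the product side; what is gone are double bonds. O8-C5 drops to a single bond, C1-O3 drops to a single bond and C9-C6 drops to a single bond, while C5-C9 rises to a double bond. C6, bonded to O3 as well as O10, is the carbon of a cyclic ester group. C1 is drawn as a stereocentre with one configuration. The drawing gives the two ends of the step and says nothing of the sequence in which the two new bonds arise.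

Geometries, harmonic frequencies and energies are all computed at B3LYP-D3(BJ)/def2-SVP in the gas phase; the class is one in which two molecules become one; a reaction energy here is the product side's energy less the reactant side's, taken between the separate, relaxed molecules of the two sides. This step's reaction energy: -31.2 kcal/mol in electronic energy, -26.8 kcal/mol with zero-point energy; the correction is +4.4 kcal/mol. Zero-point energy is what vibrations hold even at absolute zero; one molecule made from two has more vibrations than the two had together. Across all classes, over 22,029 computed steps in which two molecules become one (none larger than 28 non-hydrogen atoms), around a median of +4.5 kcal/mol, four in five of the corrections lie from +3.4 kcal/mol to +5.6 kcal/mol; for a step whose class is not counted, that gives: electronic reaction energy plus 4.5 kcal/mol, margin 1.1 kcal/mol. That count is mostly of cycloadditions, though, and a whole class of any kind can lie outside its margin. Counting this class alone, 473 steps give a median correction of +5.1 kcal/mol, four in five between +4.4 kcal/mol and +6.4 kcal/mol; this step lies at the lower end of that range. With the class known, add 5.1 kcal/mol to a further step's electronic reaction energy to get the one with zero-point energy, with a margin of 1.3 kcal/mol, that range's farthest reach from its median; the margins told here describe the correction's spread, not the reaction energy's accuracy. Here the rule by the count of molecules yields -26.7 kcal/mol and the calculation -26.8 kcal/mol: a gap of 0.1 kcal/mol, inside that rule's margin of 1.1 kcal/mol. By the class's rule the estimate is -31.2 kcal/mol plus 5.1 kcal/mol, or -26.1 kcal/mol: a gap of 0.7 kcal/mol to the computed -26.8 kcal/mol, inside that rule's margin of 1.3 kcal/mol; on this step the rule by the count of molecules is the closer of the two.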